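`c12cc(CC[C:8]([N:7]3[CH2:10][CH2:5][NH:6][C@@H:3]([C@@H:4]3[C:9](O)=O)[C:1](O)=O)=O)ccc1cccc2`

Carboxylic acid groups on C3 and C4 and an acyl chain on N7 sit directly on the moving part of this molecule: `c12cc(CC[C:8]([N:7]3[CH2:10][CH2:5][NH:6][C@@H:3]([C@@H:4]3[C:9](O)=O)[C:1](O)=O)=O)ccc1cccc2`. The acid carbons are C1, on C3, and C9, on C4. The chain begins at the carbonyl carbon C8, runs through methylene groups and ends in a naphthalene unit. The origin of both energies and geometries is OrbMol v2 (a neural network potential).

The moving ring is C3-C4-N7-C10-C5-N6, a saturated ring with its nitrogen atoms N6 and N7 on opposite sides. C3 and C4 are adjacent stereocentres, each carrying a hydrogen beside its acid group. C10 and C5 are methylene carbons linking the nitrogen atoms along the far edge of the ring. N6 is a secondary amine bearing H6, whereas N7 belongs to an amide through its bond to C8. The motion is a piperazine ring leaving its chair. Every bond stays intact, and the start and end are drawn alike; only the arrangement in space changes.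

The drawing leaves several matters open. Which way do the substituents on C3, C4 and N6 point at the start? What form does the ring reach at the end of the path? Does the geometry at the amide nitrogen N7 differ from that at the amine nitrogen N6 along the way? Does the acyl group stay put while the ring folds? What does the passage cost in energy, and how do the end points compare?

Take the starting form first. In the chair, C1 on C3 is axial, C9 on C4 is equatorial and H6 on N6 is axial. The path starts from this chair, which need not be the lower one. The potential imitates ωB97M-V with def2-TZVPD. The end of the path comes next. The two minima are a chair and a boat-like form. The nitrogen atoms follow, read through their bond angles. The sum of the three bond angles at N7 reads 359° in the transition structure, against about 350° in the chair and about 360° in the boat-like form. At the transition state the angle sum at N6 comes to 333°; it is about 335° in the chair and about 335° in the boat-like form. The acyl group answers the next question. A turn about N7-C8 comes with the motion. Energies come last. Barriers count from the first minimum, in gas-phase electronic energy. The ring crosses a saddle point 4.4 kcal/mol above the start. The path began from one starting conformer. End minus start comes to -0.3 kcal/mol, and the two count as level. This is the first leg of a ring inversion; the way on to the other chair was not computed.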